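`C1CC1[N+:8](=[CH2:1])[O-:7].C/[CH:6]=[N:5]/C`

Start with the ring of five atoms in which the bonds change, C1, N8, O7, C6 and N5, and keep your eye on them as you read the step as drawn: `C1CC1[N+:8](=[CH2:1])[O-:7].C/[CH:6]=[N:5]/C>>C[C@@H:6]1[O:7][N:8](C2CC2)[CH2:1][N:5]1C`. The step drawn here, read from left to right, is a 1,3-dipolar cycloaddition of a nitrone to an imine. What do you have on the left? One molecule is the nitrone: C1 is its methylene end, double-bonded to N8, while N8 carries the formal positive charge and a cyclopropyl group, and O7 carries the formal negative charge. The other is the imine, with its double bond between N5 and C6; a methyl group sits on N5, and a methyl group and a hydrogen sit on C6. And on the right? You find one molecule, a ring of five atoms with no formal charges. Which bonds are new there? C1-N5 forms, joining the methylene end to the imine nitrogen, and O7-C6 forms, joining the nitrone oxygen to the imine carbon. Which are gone? Neither molecule loses a connection between two atoms outright, but each gives up a double bond: C1-N8 drops to a single bond, and N5-C6 drops to a single bond. What do you see at C6 in the product? It is a stereocentre, drawn with one configuration. The two reaction energies told here are taken between the separate, relaxed molecules of the two sides, as the product side's energy less the reactant side's; a single level serves throughout, B3LYP-D3(BJ)/def2-SVP in the gas phase, for geometries and harmonic frequencies too; the class is one in which two molecules become one; free energies are for ideal gases at 298.15 K, each species at 1 atm. The correction of this step is +17.2 kcal/mol: its reaction energy is -21.3 kcal/mol in electronic energy and -4.1 kcal/mol in free energy. Two molecules end as one, so free motion has turned into vibration: the entropy term alone comes to +14.0 kcal/mol; the rest of the correction, +3.2 kcal/mol, is zero-point energy and thermal enthalpy. Across all classes, over 22,021 computed steps in which two molecules become one (none larger than 28 non-hydrogen atoms), the median correction is +18.1 kcal/mol, four in five from +16.1 kcal/mol to +19.7 kcal/mol; for a similar step of a class not counted here: add 18.1 kcal/mol to its electronic reaction energy; margin 2.0 kcal/mol. That count is mostly of cycloadditions, though, and a whole class of any kind can lie outside its margin, often at about 15 kcal/mol. +17.6 kcal/mol is the median correction of 73 counted steps of this one class; four in five of them lie from +17.0 kcal/mol to +18.6 kcal/mol; this step lies inside that range. On a further step of the class the estimate of the reaction energy in free energy is its electronic reaction energy plus 17.6 kcal/mol, give or take 1.0 kcal/mol, that range's farthest reach from its median; a margin here is on the correction alone, not on the reaction energy's own accuracy. Here the rule by the count of molecules yields -3.2 kcal/mol and the calculation -4.1 kcal/mol: a gap of 0.9 kcal/mol, inside that rule's margin of 2.0 kcal/mol. The class's rule, worked likewise: -21.3 kcal/mol plus 17.6 kcal/mol gives -3.7 kcal/mol, 0.4 kcal/mol from the computed -4.1 kcal/mol, inside the class's margin of 1.0 kcal/mol; the nearer estimate is the class's.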